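At the top of the barrier, how much of the one new bond is actually there?

I start from the drawing: `Fc1c(F)c(F)c([C:8](=[CH2:6])[N-:9][N+:1]#[C:5]c2ccccc2)c(F)c1F>>Fc1c(F)c(F)c([C:8]2=[N:9][N:1]=[C:5](c3ccccc3)[CH2:6]2)c(F)c1F`. The step drawn here, read from left to right, is a 1,5-electrocyclisation of an N-vinyl nitrile imine.

Now the atoms, one by one. C6 is a terminal methylene carbon, double-bonded to C8. C8 also carries N9 and a phenyl ring with five fluorines on it. N9 bears the formal minus charge, and N1 next to it bears the formal plus. N1 is triple-bonded to C5, and C5 carries a plain phenyl ring. The chain runs C6, C8, N9, N1, C5, so joining its two ends closes a five-membered ring. Both aryl rings stay outside that ring. C6 carries only hydrogens.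

Now I count the changes. One bond forms: C5-C6. No bond is drawn as breaking. The rest is a reshuffle. C8-C6 drops to a single bond. N9-C8 rises to a double bond. C5-N1 is drawn triple on the left and double on the right. The product has no formal charges left.

That leaves me three things to settle. How far apart are C5 and C6 at the saddle point? Do the reshuffling bonds move in the same stretch of path as the new bond, or does the path split up? Does charge pass between the two closing carbons on the way?

I take the saddle point itself. The calculation gives it a single imaginary frequency of 447i cm-1. Its geometry has C5-C6 measuring 2.39 Å at the transition state, and the closed ring has C5-C6 measuring 1.50 Å at the product end of the path.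

Next, the bonding. Charges are IAO charges and bond orders are Wiberg bond orders in the IAO basis, at B3LYP-D3(BJ)/def2-SVP. The new bond shows a C5-C6 bond order of 0.32 at the transition state. C5-C6 stands at 27% of its change in bond order. Then the three reshuffling bonds: the same structure carries a C8-C6 bond order of 1.52, an N9-C8 bond order of 1.31 and a C5-N1 bond order of 1.99. That settles my second question. Along the path the bonds change in one stage. And where on the path does this saddle point lie? This is an early transition state.

Now the charge question. I set C5 with a charge of 0.07 e at the reactant end of the path beside C5 with a charge of 0.06 e at the transition state. For the other end of the new bond, I set C6 with a charge of -0.36 e at the reactant end of the path beside C6 with a charge of -0.37 e at the transition state.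

Only the energies remain. How high is the climb, and where does the step end? Unless something else is named, an energy here is an electronic energy at ωB97M-V/def2-TZVP on geometries from B3LYP-D3(BJ)/def2-SVP in the gas phase, and a barrier is counted from the minimum at the reactant end of the path. The climb comes out as a barrier in electronic energy above the minimum at the reactant end of the path at ωB97M-V/def2-TZVP//B3LYP-D3(BJ)/def2-SVP in the gas phase that comes to 14.5 kcal/mol. The step ends with a reaction energy of -49.9 kcal/mol in electronic energy between the minima at the two ends of the path at ωB97M-V/def2-TZVP//B3LYP-D3(BJ)/def2-SVP in the gas phase.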